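Look at the reactant `[CH2:2]=[CH:8][O:7][C@@H:6]([CH:5]=[CH2:3])c1ccncc1` before anything else. What sits on the reacting atoms? C6 carries three things: the ether oxygen O7, a vinyl group made of C5 and C3, and a pyridyl ring joined through the carbon opposite its nitrogen. O7 in turn bears a second vinyl group, C8 and C2. Follow the chain C2, C8, O7, C6, C5, C3 and you count six atoms with an open end at each side. The product `[O:7]=[CH:8][CH2:2][CH2:3]/[CH:5]=[CH:6]\c1ccncc1` tells you what must happen. C2-C3 forms. O7-C6 breaks. C8-O7 rises to a double bond, and so an aldehyde appears. C6-C5 rises to a double bond next to the pyridyl ring. C2-C8 drops to a single bond. C5-C3 drops to a single bond. At the transition state the reacting atoms form a ring of six atoms, in a chair.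

How high would you put the climb, with the drawings alone? The forecaster reasoned that positive character on C6 and the growing conjugation with the ring should bring the barrier down. It reasoned that the ring nitrogen should temper this gain. It also expected the cis alkene to demand a pseudo-axial aryl group, which should take back part of the gain. For the reaction energy, the forecaster argued that trading an enol ether for a true carbonyl should be strongly favourable. It expected the conjugated alkene to add to that, and the cis arrangement to offset some of it.

Now you need a convention: barriers are counted from the reactant at its lowest located minimum; unless something else is named they are given in electronic energy, in the gas phase, at ωB97M-V/def2-TZVP//B3LYP-D3(BJ)/def2-SVP. For this saddle point the calculation finds a barrier in electronic energy above the reactant at its lowest located minimum at ωB97M-V/def2-TZVP//B3LYP-D3(BJ)/def2-SVP in the gas phase that comes to 32.1 kcal/mol. The blind forecast of 28.0 kcal/mol for the barrier in electronic energy above the reactant at its lowest located minimum at ωB97M-V/def2-TZVP//B3LYP-D3(BJ)/def2-SVP in the gas phase came out 4.1 kcal/mol too low. On the energy of the whole step, the blind forecast of -20.0 kcal/mol for the reaction energy in electronic energy between the separate, relaxed molecules of the two sides at ωB97M-V/def2-TZVP//B3LYP-D3(BJ)/def2-SVP in the gas phase came out 2.0 kcal/mol too low, which counts as a hit.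

Which other numbers carry the same name? Begin with the kind of energy. Zero-point energy is the vibrational energy that a molecule keeps even in its lowest vibrational state. With that term included, going from electronic energy to electronic energy with zero-point energy at B3LYP-D3(BJ)/def2-SVP in the gas phase lowers the barrier, counted from the reactant at its lowest located minimum, by 1.1 kcal/mol. As for the enthalpy, going from electronic energy to enthalpy at B3LYP-D3(BJ)/def2-SVP in the gas phase lowers the barrier, counted from the reactant at its lowest located minimum, by 1.6 kcal/mol. Next you reach a barrier in free energy (harmonic, 1 atm) above the reactant at its lowest located minimum at ωB97M-V/def2-TZVP//B3LYP-D3(BJ)/def2-SVP in the gas phase that comes to 32.1 kcal/mol. Treat the low modes differently and you read a barrier in free energy (low modes after Grimme, 1 atm) above the reactant at its lowest located minimum at ωB97M-V/def2-TZVP//B3LYP-D3(BJ)/def2-SVP in the gas phase that comes to 31.8 kcal/mol. The change of standard state leaves you with a barrier in free energy (low modes after Grimme, 1 M) above the reactant at its lowest located minimum at ωB97M-V/def2-TZVP//B3LYP-D3(BJ)/def2-SVP in the gas phase that comes to 31.8 kcal/mol.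

What do other levels say of the same geometries? Side by side, keeping the structures of the saddle point and of the minima on both sides as B3LYP-D3(BJ)/def2-SVP gave them, the barrier in electronic energy above the reactant at its lowest located minimum in the gas phase is 25.8 kcal/mol at B3LYP-D3(BJ)/def2-SVP, 26.0 kcal/mol at B3LYP/6-31G(d), 32.0 kcal/mol at M06-2X/6-311+G(d,p), 32.8 kcal/mol at M06-2X/def2-TZVP and 32.1 kcal/mol at ωB97M-V/def2-TZVP.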